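Start with what sits on the reacting atoms in `CC[c:2]1nc[cH:4][n:9][n:5]1.Clc1cccc([C:6]#[CH:1])c1>>CC[c:2]1nc[cH:4][cH:1][c:6]1-c1cccc(Cl)c1.[N:9]#[N:5]`: C2 carries an ethyl group, C4 carries a hydrogen, C6 carries a chlorophenyl group with its chlorine meta to the alkyne, and C1 carries a hydrogen.

As drawn, from left to right, this step is a Diels-Alder reaction of a triazine or pyridazine with an alkyne in which dinitrogen leaves in the same kinetic step. From the saddle point the path followed at this level leads down to the aromatic ring and dinitrogen and passes the bicyclic adduct's geometry without stopping at a minimum.

What stands on the left? Two molecules. The one is a triazine, a ring of six atoms, three of them nitrogen. N5 and N9 are neighbours in that ring; N5 is bonded to C2 and N9 to C4. The third nitrogen is bonded to C2 and to a ring carbon with one hydrogen, and that carbon is bonded to C4. The other molecule is a terminal alkyne, with C6 and C1 joined by the triple bond.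

And on the right? A pyridine, a ring of six atoms with one nitrogen, and dinitrogen.

Which bonds are new? C2-C6 forms, and you now have the carbon with the ethyl group right beside the carbon with the chlorophenyl group. C4-C1 forms as well, and it joins the two carbons that each bear a hydrogen. Which bonds are gone? C2-N5 breaks and N9-C4 breaks. N5-N9 is the triple bond of dinitrogen on the right. C6-C1 is a ring bond of the pyridine.

Each reaction energy is taken between the separate, relaxed molecules of the two sides; one set of geometries, optimised at B3LYP-D3(BJ)/def2-SVP, serves both levels; the energies are electronic, in the gas phase. For this step the calculation gives a reaction energy of -96.1 kcal/mol at M06-2X/def2-TZVP and of -97.7 kcal/mol at ωB97M-V/def2-TZVP, a shift of -1.6 kcal/mol. Over 296 counted steps of this class, the shift has a median of -1.4 kcal/mol, eight of ten from -1.8 kcal/mol to -0.9 kcal/mol; this step, one of those counted, lies inside that span. For a further step of this class, the reaction energy at ωB97M-V/def2-TZVP is estimated as the one at M06-2X/def2-TZVP less 1.4 kcal/mol, with a margin of 0.5 kcal/mol (how far that span reaches from its median); such a margin covers the move from one level to the other and says nothing of the error left at the second. Worked on this step, -96.1 kcal/mol less 1.4 kcal/mol makes -97.5 kcal/mol, against -97.7 kcal/mol at ωB97M-V/def2-TZVP, a gap of 0.2 kcal/mol, inside the margin; the rule aside, 1.6 kcal/mol separates the value at M06-2X/def2-TZVP from the value at ωB97M-V/def2-TZVP.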